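Take one aryl azide, `N#Cc1cccc([N:1]=[N+:5]=[N-:7])c1`, and one enol ether, `CO/[CH:8]=[CH:4]/C`, and there are two ways to join them. I work from the labels. N1 is the azide nitrogen that carries the aromatic ring with the cyano group, N5 is the middle nitrogen, and N7 is the terminal one. On the alkene, C8 carries the methoxy group and C4 carries the methyl group. The azide has two ends and the alkene has two ends, and they can pair up in two ways.

In one pairing the methoxy-bearing carbon goes to the substituted nitrogen: `N#Cc1cccc([N:1]=[N+:5]=[N-:7])c1.CO/[CH:8]=[CH:4]/C>>CO[C@H:8]1[N:1](c2cccc(C#N)c2)[N:5]=[N:7][C@@H:4]1C`. Here N1-C8 forms and N7-C4 forms. I call this the substituted-nitrogen path. In the other pairing the methoxy-bearing carbon goes to the terminal nitrogen: `N#Cc1cccc([N:1]=[N+:5]=[N-:7])c1.CO/[CH:8]=[CH:4]/C>>CO[C@H:8]1[N:7]=[N:5][N:1](c2cccc(C#N)c2)[C@@H:4]1C`. Here N1-C4 forms and N7-C8 forms. I call this the terminal-nitrogen path.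

Count what the drawings demand. Two bonds form on each path, and a ring of five atoms closes from N1, N5, N7, C4 and C8. C8-C4 drops to a single bond, and N1-N5 drops to a single bond. The azide is drawn with a plus charge on N5 and a minus charge on N7, and the ring products carry no formal charges. The methoxy group stays on its carbon, the methyl group stays on its carbon, and the cyano group stays on the aromatic ring.

The two products are `CO[C@@H]1[C@@H](C)N=NN1c1cccc(C#N)c1` and `CO[C@H]1N=NN(c2cccc(C#N)c2)[C@@H]1C`. They hold the same atoms, with three nitrogens in a row and two carbons in each ring. The difference lies in which carbon is bonded to which nitrogen.

That leaves plain questions for anyone planning this reaction. How far apart are the reacting atoms at each transition state? How far has each new bond come? How high is each barrier, and which pairing comes with the smaller one? What separates the two transition states?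

Each new bond gets two readings at the transition state: a distance, and how far it has come toward its product bond order. Here the bond orders are of Wiberg's kind, in the IAO basis, at B3LYP-D3(BJ)/def2-SVP.

Start with the pairing of N1 to C8. The optimised structure has lengths of 2.32 Å for N1-C8 and 2.04 Å for N7-C4 at the transition state of the methoxy-bearing carbon at substituted nitrogen path. In terms of bond order, N1-C8 has covered 23% of the way to its product bond order, and N7-C4 has covered 42% of the way to its product bond order.

Turn now to the pairing of N1 to C4. The calculation finds lengths of 2.17 Å for N1-C4 and 2.17 Å for N7-C8 at the transition state of the methoxy-bearing carbon at terminal nitrogen path. In terms of bond order, N1-C4 has covered 32% of the way to its product bond order, and N7-C8 has covered 36% of the way to its product bond order.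

Next comes the height of each transition state. For all the energies that come, unless the sentence names something else, read every energy as electronic energy at ωB97M-V/def2-TZVP on geometries from B3LYP-D3(BJ)/def2-SVP in the gas phase and every barrier as measured from the separated molecules. Setting the two paths side by side, from the methoxy-bearing carbon at substituted nitrogen path to the methoxy-bearing carbon at terminal nitrogen path the barrier in electronic energy above the separated molecules at ωB97M-V/def2-TZVP//B3LYP-D3(BJ)/def2-SVP in the gas phase goes up by 3.9 kcal/mol, from 18.0 kcal/mol to 21.9 kcal/mol. The methoxy-bearing carbon at substituted nitrogen path is favoured over the methoxy-bearing carbon at terminal nitrogen path, of the paths computed.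

What sets the two transition states apart? Go back to the new bonds and compare each pair directly. N1-C8 at the transition state of the methoxy-bearing carbon at substituted nitrogen path, 2.32 Å, is longer than N7-C4, 2.04 Å, and at the transition state of the methoxy-bearing carbon at substituted nitrogen path, N7-C4 is further along than N1-C8. Then the other pair of new bonds: N1-C4 at the transition state of the methoxy-bearing carbon at terminal nitrogen path, 2.17 Å, and N7-C8, 2.17 Å, are about the same.

How far has each structure travelled from the starting molecules toward the ring? The transition state is early in both paths.

The two ring products still have to be compared with each other. The reaction energy in electronic energy between the separate, relaxed molecules of the two sides at ωB97M-V/def2-TZVP//B3LYP-D3(BJ)/def2-SVP in the gas phase on the methoxy-bearing carbon at substituted nitrogen path, -34.9 kcal/mol, is lower than that on the methoxy-bearing carbon at terminal nitrogen path, -32.0 kcal/mol.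

A last look goes to the method used to find the geometries. The barrier in electronic energy above the separated molecules at B3LYP-D3(BJ)/def2-SVP in the gas phase on the methoxy-bearing carbon at substituted nitrogen path, 11.1 kcal/mol, is lower than that on the methoxy-bearing carbon at terminal nitrogen path, 14.9 kcal/mol.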